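The bonds to be made and broken stand in the drawn reaction, `C/[N:6]=[N+:5](\C)[N-:4]C(=O)C(F)(F)F.CCO[C:8]#[CH:1]>>CCO[C:8]1=[CH:1][N:4](C(=O)C(F)(F)F)[N:5](C)[N:6]1C`. Two bonds form, N6-C8 and N4-C1, and none is drawn as breaking. N6-N5 drops to a single bond, and C8-C1 goes from the triple bond on the left of the drawing to the double bond on the right.

The step drawn here, read from left to right, is a 1,3-dipolar cycloaddition of an azimine to an alkyne.

Take nothing on trust, and check the atoms one at a time. In the azimine, N4, N5 and N6 make a chain with N5 in the middle. N5 carries a methyl group and the formal positive charge. N4 carries the formal negative charge and a carbonyl group that bears the trifluoromethyl group. N6 carries the other methyl group. In the alkyne, C8 carries the ethoxy group and C1 carries a hydrogen. So the ethoxy-bearing C8 ends up on N6, and the hydrogen-bearing C1 ends up on N4.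

The molecule on the right of the drawing holds a five-membered ring. Walk round it to be sure: N4, N5, N6, C8, C1, and back to N4. The formal charges on N4 and N5 are gone in that ring.

The drawing names the atoms and leaves distances and heights open. Two conventions come in here. Bond orders are Wiberg bond orders in the IAO basis and charges are IAO charges. Also, barriers are counted from the complex of the two partners; unless something else is named they are given in electronic energy, in the gas phase, at B3LYP-D3(BJ)/def2-SVP.

How far apart are N6 and C8 on the way up, and N4 and C1?

At 26% of the stretch of the path in which the bonds change the electronic energy at B3LYP-D3(BJ)/def2-SVP in the gas phase is 14.2 kcal/mol above the complex of the two partners, with N6-C8 at 2.26 Å (bond order 0.18), N4-C1 at 2.44 Å (0.13).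

Where does the transition state lie? The transition state lies at 42% of the stretch of the path in which the bonds change. Early or late, if the bond changes are the judge? Judged by how far the bond changes have come, the transition state is early. How high is the saddle point? The calculation finds a barrier in electronic energy above the complex of the two partners at B3LYP-D3(BJ)/def2-SVP in the gas phase that comes to 16.2 kcal/mol. Beside it stands a barrier in electronic energy above the complex of the two partners at ωB97M-V/def2-TZVP//B3LYP-D3(BJ)/def2-SVP in the gas phase that comes to 19.3 kcal/mol. Along the path the bonds change in one stage.

How far have N6-C8 and N4-C1 come on the other side of the saddle point? At 76% of the stretch of the path in which the bonds change the electronic energy at B3LYP-D3(BJ)/def2-SVP in the gas phase is 6.0 kcal/mol below the complex of the two partners, with N6-C8 at 1.61 Å (bond order 0.89), N4-C1 at 1.93 Å (0.68). At 76% of that stretch the path is not yet at its end: the energy there lies 52.7 kcal/mol above the minimum at the product end of the path. The step carries a reaction energy of -58.7 kcal/mol in electronic energy between the minima at the two ends of the path at B3LYP-D3(BJ)/def2-SVP in the gas phase.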